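In `C=[CH:7][N:3](C)[C:1](C)(N)[NH2:9]` the carbon C1 carries four substituents: a methyl group, a free amino group, the amino nitrogen N9 with its hydrogen H9, and the tertiary nitrogen N3. N3 in turn bears a methyl group and the vinyl carbon C7, which holds the hydrogen H7 and is doubly bonded to a terminal methylene group. The products are the amidine `[H]/[N:9]=[C:1](/C)N`, the cumulated imine `C=[C:7]=[N:3]C` and dihydrogen, `[H][H]`. Reading reactant against products gives the list of changes. C1-N3 breaks, and the molecule is thereby split into its two heavy fragments. N9-H9 breaks and C7-H7 breaks, and the two hydrogen atoms set free are joined as H9-H7 forms. On the fragment that keeps C1, the bond C1-N9 rises to a double bond. On the other fragment, N3-C7 rises to a double bond, so that C7 stands between two double bonds. The atoms involved are C1, N3, C7, H7, H9 and N9, and at the saddle point the reacting atoms form a ring of six atoms. Three bonds are given up and one new bond is made in a single step that turns one molecule into three. The saddle point and the minima on both sides of it were optimised at B3LYP-D3(BJ)/def2-SVP in the gas phase; each other level enters as a single point on those structures.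

How high is the barrier of this step at the level of the geometries, and what do the other two levels give for it? A convention for the energies comes before the answer: unless something else is named, an energy here is an electronic energy at B3LYP-D3(BJ)/def2-SVP in the gas phase, and a barrier is counted from the minimum at the reactant end of the path. For the fragmentation the computed result is a 64.7 kcal/mol barrier in electronic energy above the minimum at the reactant end of the path at B3LYP-D3(BJ)/def2-SVP in the gas phase. The single points at the second level yield a 74.4 kcal/mol barrier in electronic energy above the minimum at the reactant end of the path at M06-2X/def2-TZVP//B3LYP-D3(BJ)/def2-SVP in the gas phase. At the third level the calculation finds a 74.6 kcal/mol barrier in electronic energy above the minimum at the reactant end of the path at ωB97M-V/def2-TZVP//B3LYP-D3(BJ)/def2-SVP in the gas phase.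

What does the step cost or return between its two end points? The optimised minima give a reaction energy in electronic energy between the minima at the two ends of the path at B3LYP-D3(BJ)/def2-SVP in the gas phase that comes to 33.3 kcal/mol. Next stands a reaction energy in electronic energy between the minima at the two ends of the path at M06-2X/def2-TZVP//B3LYP-D3(BJ)/def2-SVP in the gas phase that comes to 34.6 kcal/mol. The third value is a reaction energy in electronic energy between the minima at the two ends of the path at ωB97M-V/def2-TZVP//B3LYP-D3(BJ)/def2-SVP in the gas phase that comes to 35.1 kcal/mol.

How far does each single-point barrier stand from that of the geometry's own level? In electronic energy in the gas phase, the change from B3LYP-D3(BJ)/def2-SVP to M06-2X/def2-TZVP//B3LYP-D3(BJ)/def2-SVP raises the barrier, counted from the minimum at the reactant end of the path, by 9.8 kcal/mol. In electronic energy in the gas phase, the change from B3LYP-D3(BJ)/def2-SVP to ωB97M-V/def2-TZVP//B3LYP-D3(BJ)/def2-SVP raises the barrier, counted from the minimum at the reactant end of the path, by 9.9 kcal/mol.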